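Could you walk me through this azide on a pyridine ring: what changes, and how high is the barrier?

Let us begin with the structures as drawn, and with the groups on and around the reacting atoms: `Fc1cc(F)cc(-c2cc[n:8][c:6]([N:3]=[N+:4]=[N-:5])c2)c1>>Fc1cc(F)cc(-c2cc[n:8]3[n:5][n:4][n:3][c:6]3c2)c1`. As drawn, from left to right, this step is an azide-tetrazole ring closure.

The reactant is a pyridine ring with two substituents. N8 is the ring nitrogen, and it carries no substituent of its own; its two ring neighbours are C6 and a CH carbon. C6 is a ring carbon, and it carries the azide group, a chain of three nitrogen atoms attached through N3. Along that chain, N3 is bonded to C6, N4 stands in the middle with a formal positive charge, and N5 is the end atom with a formal negative charge. The second substituent sits on the ring carbon opposite N8: a phenyl ring with a fluorine atom on each of its two meta carbons. This aryl group is bonded to none of the reacting atoms, and it stays on the same ring carbon throughout.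

Reactant and product have the same atoms, so one molecule rearranges, with no partner and nothing lost. Now to the bonds. The bond that forms joins N8 to N5, the end of the azide chain. C6-N3 gains double-bond character.

What is new in the product is a five-membered tetrazole ring, fused to the pyridine ring. C6 and N8 belong to both rings, N8 now bears N5 as its third neighbour, and the formal charges of the azide group are gone.

Electronic energies in the gas phase, barriers from the reactant at its lowest located minimum; both levels on geometries from B3LYP-D3(BJ)/def2-SVP. At B3LYP/def2-SVP this step's barrier is 21.4 kcal/mol, at B3LYP-D3(BJ)/def2-SVP 20.8 kcal/mol: a move by -0.6 kcal/mol. Over 355 steps of the class, computed alike, that change has a median of -0.6 kcal/mol; its middle eight tenths run from -1.0 kcal/mol to -0.5 kcal/mol: this step lies inside that span. What to allow for on a next step of this class computed alike: 0.4 kcal/mol around the barrier at B3LYP/def2-SVP with the class's median added, as in eight of ten or more of these steps. On this step itself 21.4 kcal/mol with the median added gives 20.8 kcal/mol, 0.0 kcal/mol from the 20.8 kcal/mol at B3LYP-D3(BJ)/def2-SVP: within that allowance.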